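Read from left to right, the step is `CC[c:1]1o[cH:4][cH:9][cH:5]1.C[C:2](C(=O)C(F)(F)F)=[CH2:8]>>CC[C@@:1]12O[C@@H:4]([CH:9]=[CH:5]1)[C@@:2](C)(C(=O)C(F)(F)F)[CH2:8]2`. On the left, C1 of the furan ring carries the ethyl group, C4 carries a hydrogen, and the ring oxygen joins these two carbons. C5 and C9 complete the ring, each with its own hydrogen. In the partner, C2 bears a methyl group and the trifluoroacetyl group, and C8 is a methylene end. The product names the two bonds that form, C1-C8 and C4-C2. The carbon with the ethyl group is thus joined to the methylene end, and the hydrogen-bearing C4 to the carbon with the methyl and trifluoroacetyl groups. The ring oxygen remains as a bridge between C1 and C4. C5-C9 rises to a double bond, while C1-C5, C9-C4 and C8-C2 each drop to a single bond.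

As drawn, from left to right, this step is a Diels-Alder reaction.

The saddle point of this step and the minima on both sides were optimised at B3LYP-D3(BJ)/def2-SVP in the gas phase. The saddle point is endo, and its reacting atoms form a ring of six atoms. Every other level in this discussion is a single point on those geometries. How high is the barrier at each level, and how far does each number lie from that of the geometry's own level? Unless the sentence names something else, read every energy as electronic energy at B3LYP-D3(BJ)/def2-SVP in the gas phase and every barrier as measured from the separated molecules.

The geometry's own level comes with a barrier of 9.6 kcal/mol at B3LYP-D3(BJ)/def2-SVP in the gas phase, in electronic energy, above the separated molecules. The first single point brings a barrier of 15.6 kcal/mol at M06-2X/def2-TZVP//B3LYP-D3(BJ)/def2-SVP in the gas phase, in electronic energy, above the separated molecules. The second supplies a barrier of 10.7 kcal/mol at PBE0-D3(BJ)/def2-TZVP//B3LYP-D3(BJ)/def2-SVP in the gas phase, in electronic energy, above the separated molecules. The third yields a barrier of 13.9 kcal/mol at ωB97X-D/6-311+G(d,p)//B3LYP-D3(BJ)/def2-SVP in the gas phase, in electronic energy, above the separated molecules.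

Now the reaction energies, in the same order of levels. The calculation assigns the step a -8.6 kcal/mol reaction energy at B3LYP-D3(BJ)/def2-SVP in the gas phase, in electronic energy, between the separate, relaxed molecules of the two sides. The first single point on these geometries has a -8.3 kcal/mol reaction energy at M06-2X/def2-TZVP//B3LYP-D3(BJ)/def2-SVP in the gas phase, in electronic energy, between the separate, relaxed molecules of the two sides. The second has a -12.1 kcal/mol reaction energy at PBE0-D3(BJ)/def2-TZVP//B3LYP-D3(BJ)/def2-SVP in the gas phase, in electronic energy, between the separate, relaxed molecules of the two sides. The third has a -12.3 kcal/mol reaction energy at ωB97X-D/6-311+G(d,p)//B3LYP-D3(BJ)/def2-SVP in the gas phase, in electronic energy, between the separate, relaxed molecules of the two sides.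

What remains is the distance of each single point from the geometry's own level, barrier by barrier. For the first single point, in electronic energy in the gas phase, the change from B3LYP-D3(BJ)/def2-SVP to M06-2X/def2-TZVP//B3LYP-D3(BJ)/def2-SVP raises the barrier, counted from the separated molecules, by 6.0 kcal/mol. For the second, in electronic energy in the gas phase, the change from B3LYP-D3(BJ)/def2-SVP to PBE0-D3(BJ)/def2-TZVP//B3LYP-D3(BJ)/def2-SVP raises the barrier, counted from the separated molecules, by 1.1 kcal/mol. For the third, in electronic energy in the gas phase, the change from B3LYP-D3(BJ)/def2-SVP to ωB97X-D/6-311+G(d,p)//B3LYP-D3(BJ)/def2-SVP raises the barrier, counted from the separated molecules, by 4.3 kcal/mol.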